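Notes on which bonds have to be made and broken in `O=[C:9]=[CH:5]F.O=[C:8]=[CH:3]C(F)(F)F>>O=[C:9]1[C@H:5](F)[C:8](=O)[C@@H:3]1C(F)(F)F`.

As drawn, from left to right, this step is a [2+2] cycloaddition of two ketenes to a cyclobutane-1,3-dione.

Two bonds form: C5-C8 and C9-C3. Each joins a carbon of one ketene to a carbon of the other. Neither partner loses an atom, and no bond is drawn as breaking. C5-C9 drops to a single bond, and C3-C8 drops to a single bond.

On the left stand two ketenes. One is fluoroketene, `O=[C:9]=[CH:5]F`, where C9 is the central ketene carbon, double-bonded to its oxygen and to C5. C5 carries one hydrogen and one fluorine. The other is `O=[C:8]=[CH:3]C(F)(F)F`, where C8 is the central ketene carbon and C3 carries one hydrogen and a trifluoromethyl group.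

On the right stands one molecule, `O=[C:9]1[C@H:5](F)[C:8](=O)[C@@H:3]1C(F)(F)F`. Its ring has four carbons, in the sequence C9, C5, C8, C3. C9 and C8 are ketone carbons at opposite corners of the ring, each bonded to C5 and C3. The other two corners are the substituted ones: C5 has its hydrogen and fluorine, and C3 has its hydrogen and trifluoromethyl group. The product is drawn with a defined configuration at both C5 and C3.

By reaction energy is meant the difference between the separate, relaxed molecules of the two sides; one set of geometries, optimised at B3LYP-D3(BJ)/def2-SVP, serves both levels; the comparison is of electronic energies in the gas phase.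

At B3LYP-D3(BJ)/def2-SVP this step's reaction energy is -33.0 kcal/mol; at B3LYP-D3(BJ)/def2-TZVP it is -25.4 kcal/mol; the shift is +7.6 kcal/mol.

Among the 52 steps counted for this class, the median shift is +6.9 kcal/mol and eight of ten fall between +6.0 kcal/mol and +8.0 kcal/mol; not among those counted, this step lies inside that span.

Given a further step of the class, add 6.9 kcal/mol to the value at B3LYP-D3(BJ)/def2-SVP, and the result estimates that step's reaction energy at B3LYP-D3(BJ)/def2-TZVP; 1.1 kcal/mol is the margin, that span's farthest reach from its median; what the margin covers is the shift's spread among the counted steps, not the error of either level.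

For this step the rule yields -33.0 kcal/mol plus 6.9 kcal/mol, that is -26.1 kcal/mol; the calculation at B3LYP-D3(BJ)/def2-TZVP has -25.4 kcal/mol; the difference, 0.7 kcal/mol, is inside the margin. On the same geometries the more reliable ωB97M-V/def2-TZVP gives this step a reaction energy of -31.9 kcal/mol.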